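Which groups sit on the reacting atoms of `[cH:9]1[cH:6][cH:7][n:5][n:3][cH:4]1.C/[CH:2]=[CH:8]/Sc1ccccc1>>C[C@@H:2]1[C@H:7]2[CH:6]=[CH:9][C@H:4]([N:3]=[N:5]2)[C@H:8]1Sc1ccccc1`? In the alkene `C/[CH:2]=[CH:8]/Sc1ccccc1`, a methyl group stands on C2 and a phenylthio group on C8, bound to C8 through its sulfur. Each of these two carbons also bears one hydrogen, and the two groups are drawn trans across C2-C8.

What does the other molecule bring? `[cH:9]1[cH:6][cH:7][n:5][n:3][cH:4]1` is a six-membered ring of four carbons and two adjacent nitrogens. C7 is bonded to N5, C4 is bonded to N3, and N5 and N3 are bonded to each other. C7 and C4 each carry one hydrogen and no other group. C6 and C9 complete the ring.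

As drawn, from left to right, this step is a Diels-Alder reaction of an azine with an alkene.

What stands on the product side? There is one molecule, `C[C@H:2]1[C@H:8](Sc2ccccc2)[C@@H:4]2[CH:9]=[CH:6][C@H:7]1[N:5]=[N:3]2`, a bicycle with C7 and C4 as its bridgeheads. Three bridges of two atoms each join them: C6 and C9, N5 and N3, C2 and C8.

Which bonds are new? C7-C2 forms, and C4-C8 forms. Each new bond joins a carbon of the azine to a carbon of the alkene.

Which bonds are gone? The drawing shows no pair of bonded atoms coming apart, so the remaining changes are changes of order. C2-C8 drops to a single bond. C7-N5 drops to a single bond, and so does N3-C4. C6-C7 drops to a single bond, and so does C9-C4. N5-N3 rises to a double bond, and C9-C6 rises to a double bond.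

What surrounds the four joined carbons in the product? C7 has C2, C6, N5 and a hydrogen as neighbours. C4 has C8, C9, N3 and a hydrogen. C2 has C7, C8, the methyl carbon and a hydrogen. C8 has C4, C2, the sulfur and a hydrogen. All four carry a stereo mark in the drawing.

The geometries come from B3LYP-D3(BJ)/def2-SVP and stay the same at both levels; by reaction energy is meant the difference between the separate, relaxed molecules of the two sides; the comparison is of electronic energies in the gas phase.

At B3LYP-D3(BJ)/def2-SVP this step's reaction energy is -7.0 kcal/mol; at B3LYP-D3(BJ)/def2-TZVP it is -1.2 kcal/mol, a shift of +5.8 kcal/mol.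

Over 586 counted steps of this class, the median shift is +6.0 kcal/mol, with eight of ten between +5.1 kcal/mol and +7.5 kcal/mol; this step is among those counted and lies inside that span.

On a further step of the class, the reaction energy at B3LYP-D3(BJ)/def2-TZVP is estimated as the one at B3LYP-D3(BJ)/def2-SVP plus 6.0 kcal/mol, allowing 1.5 kcal/mol, as far as that span reaches from the median; the margin tells how well the one level can stand in for the other in this class, not how accurate either is.

For this step the rule yields -7.0 kcal/mol plus 6.0 kcal/mol, that is -1.0 kcal/mol, against -1.2 kcal/mol at B3LYP-D3(BJ)/def2-TZVP; the difference, 0.2 kcal/mol, is inside the margin. For steps of this kind the more reliable ωB97M-V/def2-TZVP puts the reaction energy about 10 kcal/mol lower than B3LYP-D3(BJ)/def2-TZVP does, which would make it about -11 kcal/mol for this step.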